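Start with the groups on the reacting atoms. The three-atom partner `[CH:5]#[N+:2][NH-:9]` has a carbon end C5 that bears one hydrogen, a central N2 with a formal positive charge, and a terminal N9 that bears one hydrogen and a formal negative charge. In the alkene `COC(=O)[C:3](CO)=[CH2:8]`, C3 carries a methyl ester group and a hydroxymethyl group, while C8 is a plain methylene end.

Which bonds must change? C5-C3 forms and N9-C8 forms, so a ring closes. The product `COC(=O)[C@@:3]1(CO)[CH:5]=[N:2][NH:9][CH2:8]1` keeps both substituents on C3, which now has four carbon neighbours.

How high should the climb be? The forecaster reasoned that the ester group makes the alkene a good electronic partner for the dipole, so that the barrier should stay low. It reasoned that the two substituents on C3 would hamper the new bond there. The forecaster thought the s-trans arrangement would give up an attractive contact between the dipole and the carbonyl oxygen, and it expected this to add to the barrier.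

What should the ring closure release? The forecaster reasoned that two new single bonds would replace two pi bonds, one of them in a high-energy dipole. It expected a large release of energy, with a small cost for the lost conjugation of the ester with the alkene.

An energy needs its convention: the level is ωB97M-V/def2-TZVP//B3LYP-D3(BJ)/def2-SVP in the gas phase and the energies are given in electronic energy, unless something else is named; a barrier is counted from the separated molecules.

For the approach of the two free molecules the calculation gives a 3.8 kcal/mol barrier in electronic energy above the separated molecules at ωB97M-V/def2-TZVP//B3LYP-D3(BJ)/def2-SVP in the gas phase. On this height, the blind forecast of 11.0 kcal/mol for the barrier in electronic energy above the separated molecules at ωB97M-V/def2-TZVP//B3LYP-D3(BJ)/def2-SVP in the gas phase was 7.2 kcal/mol too high.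

The ring closure itself comes with a reaction energy in electronic energy between the separate, relaxed molecules of the two sides at ωB97M-V/def2-TZVP//B3LYP-D3(BJ)/def2-SVP in the gas phase that comes to -66.6 kcal/mol. The blind forecast of -55.0 kcal/mol for the reaction energy in electronic energy between the separate, relaxed molecules of the two sides at ωB97M-V/def2-TZVP//B3LYP-D3(BJ)/def2-SVP in the gas phase was 11.6 kcal/mol too high.

From where else can the same saddle point be counted? The two partners form a complex on their way, and this second starting point yields a 10.4 kcal/mol barrier in electronic energy above the complex of the two partners at ωB97M-V/def2-TZVP//B3LYP-D3(BJ)/def2-SVP in the gas phase.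

How far apart are the two zeros at the level of the geometries? There, counted from the complex of the two partners the barrier in electronic energy at B3LYP-D3(BJ)/def2-SVP in the gas phase is 10.7 kcal/mol higher than counted from the separated molecules. One caution: in a basis of this size each partner borrows the other's basis functions once the two are close, which lowers the complex and the transition state by a few kcal/mol against the separated molecules (basis-set superposition).

What do other levels make of the same structures? Side by side, keeping the structures of the saddle point and of the minima on both sides as B3LYP-D3(BJ)/def2-SVP gave them, the barrier in electronic energy above the separated molecules in the gas phase is -0.2 kcal/mol at B3LYP-D3(BJ)/def2-SVP, 3.5 kcal/mol at B3LYP-D3(BJ)/def2-TZVP, 0.8 kcal/mol at M06-2X/6-31G(d), 2.0 kcal/mol at PBE0-D3(BJ)/def2-TZVP and 3.8 kcal/mol at ωB97M-V/def2-TZVP.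

What does a surrounding medium do? With one model of acetonitrile, going from the gas phase to a conductor-like polarizable continuum model of acetonitrile at B3LYP-D3(BJ)/def2-SVP, in electronic energy, raises the barrier, counted from the separated molecules, by 1.9 kcal/mol. With the other, going from the gas phase to the SMD (solvation model based on density) continuum model of acetonitrile at B3LYP-D3(BJ)/def2-SVP, in electronic energy, moves the barrier, counted from the separated molecules, by 0.8 kcal/mol, which counts as about the same. For toluene, going from the gas phase to a conductor-like polarizable continuum model of toluene at B3LYP-D3(BJ)/def2-SVP, in electronic energy, raises the barrier, counted from the separated molecules, by 1.1 kcal/mol.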